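Where between reactant and product does the saddle point of this step lie? The step is drawn as `Clc1cccc([N+:5]([BH3-:8])=[CH2:4])c1>>Clc1cccc([N:5]([BH2:8])[CH3:4])c1`. The step drawn here, read from left to right, is a hydride shift from boron to carbon in the Lewis adduct of a borane and an imine. The step starts from the Lewis adduct of the borane and the imine, and the B-N bond stays; the saddle point and the path are computed here for that adduct alone, in the gas phase.

In the drawn reactant, N5 carries a benzene ring with chlorine in the meta position, a double bond to the methylene end C4 and a single bond to B8, which holds three hydrogens, H8 among them. N5 bears a formal positive charge and B8 a formal negative one; the product as drawn shows neither. H8 has to pass from boron to carbon, so H8-C4 forms and B8-H8 breaks, and C4 becomes a methyl group. C4-N5 drops to a single bond.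

How long are the two reacting bonds at the saddle point? The optimised structure has lengths of 1.99 Å for H8-C4 and 1.26 Å for B8-H8 at the transition state. For comparison, the reactant end has B8-H8 at 1.22 Å at the reactant end of the path, and the product end has H8-C4 at 1.10 Å at the product end of the path. What motion carries the system across? The saddle point has a single imaginary frequency of 443i cm-1, and H8-C4 makes up 98% of the stretching of the two forming and breaking bonds in the imaginary mode.

How far has each bond come? Here the bond orders are of Wiberg's kind, in the IAO basis and the charges are IAO charges, at B3LYP-D3(BJ)/def2-SVP. H8-C4 has covered 10% of the way to its product bond order at the transition state, and B8-H8 has covered 17% of the way to its product bond order. The two forming and breaking bonds have made 14% of their change in bond order on average, and this is an early transition state. What of the two bonds at nitrogen? The saddle point shows a C4-N5 bond order of 1.50 at the transition state and a B8-N5 bond order of 0.69.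

Does H8 travel with a negative charge? The calculation assigns a charge of -0.04 e on H8 at the reactant end of the path and a charge of 0.01 e on H8 at the transition state.

How high is the saddle point, and where does the step end? For the energies, here the level is ωB97M-V/def2-TZVP//B3LYP-D3(BJ)/def2-SVP in the gas phase, energies are told in free energy (harmonic, 1 M) and a barrier is measured from the minimum at the reactant end of the path, save where something else is named. The path has a single stage. The calculation gives a barrier of 25.1 kcal/mol at ωB97M-V/def2-TZVP//B3LYP-D3(BJ)/def2-SVP in the gas phase, in free energy (harmonic, 1 M), above the minimum at the reactant end of the path. For the step as a whole it gives a -30.6 kcal/mol reaction energy at ωB97M-V/def2-TZVP//B3LYP-D3(BJ)/def2-SVP in the gas phase, in free energy (harmonic, 1 M), between the minima at the two ends of the path.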